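Let us put on the board what the forecaster could see, and what not. It had the two drawn molecules, the bonds that change, the level and the medium. It had no length, no bond order and no energy from the calculation.

We name the molecules: partner A is `CO/[CH:1]=[CH:9]/C#N`, which bears C1 and C9, and partner B is `C[C:10](=[O:5])[O:6][OH:2]`, which bears O2, H2, O5, O6 and C10. In partner A the methoxy group sits on C1 and the cyano group on C9, and C1 and C9 are joined by the double bond. In partner B the atom O2 carries H2 and is tied to O6, while C10 is bonded to both O6 and O5. Reading from left to right, C1-O2 forms and C9-O2 forms, so a three-membered ring closes. H2-O5 forms as well. O2-H2 breaks and O2-O6 breaks, and acetic acid is left over.

Now the reasoning from the structures alone. The forecaster reasoned that the methoxy group would push electron density toward C9. It expected O2 to come closer to C9 than to C1, with the positive character growing on C1 expected to be steadied by the neighbouring oxygen. The forecaster mistakenly thought that the cyano group would work against this push, though the two groups in fact polarise the double bond the same way, and it inferred that the unevenness of the attack should stay moderate. The forecaster judged that the alkene would be somewhat more nucleophilic than an unsubstituted one, and it expected a barrier a little below that of a simple alkene. The forecaster assumed that H2 would still sit mostly on O2 at the transition state, since it thought that proton transfer should trail the delivery of oxygen. With a peroxide bond expected to be only partly cleaved and carbon-oxygen bonds expected to be still long, the guessed transition state was a central one.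

We turn to the optimised saddle point, starting with the ring carbons. There we find C9-O2 at 1.88 Å at the transition state and C1-O2 at 2.26 Å. On the contact to the cyano-bearing carbon, the forecast of 2.02 Å for C9-O2 is 0.14 Å longer than the calculated value and counts as a hit.

Next comes the proton. It shows O2-H2 at 1.03 Å, set against O2-H2 at 0.99 Å at the reactant end of the path. Its distance to the carbonyl oxygen appears as H2-O5 at 1.53 Å at the transition state. The forecast of 1.45 Å for H2-O5 is 0.08 Å shorter than the calculated value and counts as a hit.

The peroxide bond is still open on our board. The calculation has O2-O6 at 1.43 Å at the reactant end of the path and O2-O6 at 1.93 Å at the transition state.

How much does all this cost? A word on conventions before any energy: energies are given in electronic energy at ωB97M-V/def2-TZVP//B3LYP-D3(BJ)/def2-SVP in the gas phase, unless something else is named, and a barrier is counted from the complex of the two partners. The climb comes out as a 34.3 kcal/mol barrier in electronic energy above the complex of the two partners at ωB97M-V/def2-TZVP//B3LYP-D3(BJ)/def2-SVP in the gas phase. As for that height, the blind forecast of 14.0 kcal/mol for the barrier in electronic energy above the complex of the two partners at ωB97M-V/def2-TZVP//B3LYP-D3(BJ)/def2-SVP in the gas phase lies 20.3 kcal/mol under the calculated value.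

What remains is where along the way the saddle point lies, and for that we count bond orders. To be clear on terms, charges are IAO charges and bond orders are Wiberg bond orders in the IAO basis, at B3LYP-D3(BJ)/def2-SVP. For the two carbon-oxygen contacts, C9-O2 has made 48% of its change in bond order at the transition state, and C1-O2 has made 21% of its change in bond order. On the peracid side, O2-O6 has made 56% of its change in bond order, and O2-H2 has made 17% of its change in bond order. Over the whole set, the several forming and breaking bonds have made 32% of their change in bond order on average. On the position, the blind forecast that the transition state would be central does not hold: the saddle point is early.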